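`CC[C:6]1=[CH:7][CH:5]=[CH:8][C@@H:9]1[B:3](C)C`

B3-C6 has to be made and B3-C9 has to be broken in `CC[C:6]1=[CH:7][CH:5]=[CH:8][C@@H:9]1[B:3](C)C>>CC[C@@:6]1([B:3](C)C)[CH:7]=[CH:5][CH:8]=[CH:9]1`. The step drawn here, read from left to right, is a [1,5]-sigmatropic shift of a boryl group around a cyclopentadiene ring.

The reactant is a five-membered ring of carbon atoms, running C6, C7, C5, C8, C9 and back to C6. It holds two double bonds, one between C6 and C7 and one between C5 and C8. C6 carries an ethyl group and no hydrogen. C7, C5 and C8 each carry one hydrogen. C9 is the one ring carbon outside the double bonds: it carries one hydrogen and the boron atom B3. B3 has two methyl groups as well, and with C9 that makes three carbon atoms on boron. The drawing gives boron no charge, and it has three bonds on both sides of the arrow. The two structures are isomers: no atom enters or leaves.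

C6 and C9 are direct neighbours in the ring, so boron has to pass from one ring carbon to the next one along. The double bonds have to shift as well. C6-C7 drops to a single bond and C5-C8 drops to a single bond. C7-C5 rises to a double bond and C9-C8 rises to a double bond. The hydrogen on C9 stays on C9, the ethyl group stays on C6, and the two methyl groups stay on boron. In the product, `CC[C:6]1([B:3](C)C)[CH:7]=[CH:5][CH:8]=[CH:9]1`, the new bonds are B3-C6 and the double bonds C7-C5 and C9-C8, and C6 now bears both the ethyl group and the boryl group.

On geometries from B3LYP-D3(BJ)/def2-SVP throughout: electronic energies in the gas phase, with barriers from the reactant at its lowest located minimum. At B3LYP-D3(BJ)/def2-SVP this step's barrier is 7.5 kcal/mol, at ωB97M-V/def2-TZVP 6.6 kcal/mol: a move by -0.9 kcal/mol. Eight of ten of the 38 steps of its class computed alike show a move between -2.2 kcal/mol and -0.5 kcal/mol, with a median of -1.2 kcal/mol: this step lies inside that span. A next step of this class computed alike: its barrier at B3LYP-D3(BJ)/def2-SVP plus the class's median, give or take 1.0 kcal/mol, is what to expect at ωB97M-V/def2-TZVP: it held in eight of ten or more of these steps. On this step itself 7.5 kcal/mol with the median added gives 6.3 kcal/mol, 0.3 kcal/mol from the 6.6 kcal/mol at ωB97M-V/def2-TZVP: within that allowance; with nothing added the two barriers lie 0.9 kcal/mol apart; this step is itself among the 38 steps counted.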